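Let us look at what stands around the reacting atoms in `C[CH2:8][OH:6].COc1cccc(C[CH:2]=[O:1])c1>>C[CH:8]=[O:6].COc1cccc(C[CH2:2][OH:1])c1`. C8 carries a methyl group, H8 and O6, and O6 carries H6. C2 carries a methylene group that leads to a methoxyphenyl ring, and it is double-bonded to O1. Reading across the arrow, we see the H8-C8 bond break and the H8-C2 bond form. The O6-H6 bond breaks and the H6-O1 bond forms. C8-O6 rises to a double bond, and C2-O1 drops to a single bond.

As drawn, from left to right, this step is an uncatalysed transfer of two hydrogens from an alcohol to a carbonyl group.

What would the structures alone lead us to? With no metal and no acid on the board, one would expect H8 to leave a weakly activated carbon and to arrive at a weakly polarised carbonyl. The forecaster reasoned that the saddle point would demand substantial charge separation. It also thought that the cyclic arrangement would force both hydrogens into partly bonded positions at once. The forecaster reasoned that the methylene spacer would keep the methoxyphenyl ring from conjugating with the carbonyl, and it expected no lowering of the barrier from that ring. The forecaster pictured the two sides as near mirror images. It reasoned that the methyl and benzyl substituents would stabilise their carbonyls to a like extent. It expected a benzylic methylene to tolerate the loss of the adjacent carbonyl better than a methyl would.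

Before any energy goes on the board, we fix the convention: unless the sentence names something else, read every energy as electronic energy at ωB97M-V/def2-TZVP on geometries from B3LYP-D3(BJ)/def2-SVP in the gas phase and every barrier as measured from the separated molecules. So how high is the saddle point? The calculation finds a barrier that comes to 26.3 kcal/mol above the separated molecules, in electronic energy at ωB97M-V/def2-TZVP//B3LYP-D3(BJ)/def2-SVP in the gas phase. The blind forecast of 42.0 kcal/mol for the barrier in electronic energy above the separated molecules at ωB97M-V/def2-TZVP//B3LYP-D3(BJ)/def2-SVP in the gas phase lies 15.7 kcal/mol over the calculated value.

Where do we start the count? The two partners also form a complex at the reactant end, and from that minimum we get a barrier that comes to 36.2 kcal/mol above the complex of the two partners, in electronic energy at ωB97M-V/def2-TZVP//B3LYP-D3(BJ)/def2-SVP in the gas phase. Where the geometries were made, counted from the complex of the two partners the barrier in electronic energy at B3LYP-D3(BJ)/def2-SVP in the gas phase is 14.8 kcal/mol higher than counted from the separated molecules. The depth of the complex is no sharp number here: in a double-zeta basis close partners borrow each other's basis functions, and that lowers both the complex and the transition state by a few kcal/mol against the separated molecules.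

Our next question is how the number moves from one level to another. Keeping the structures of the saddle point and of the minima on both sides as B3LYP-D3(BJ)/def2-SVP gave them, the barrier in electronic energy above the separated molecules in the gas phase is 15.9 kcal/mol at B3LYP-D3(BJ)/def2-SVP, 22.9 kcal/mol at B3LYP-D3(BJ)/def2-TZVP, 25.2 kcal/mol at ωB97X-D/6-311+G(d,p), 19.5 kcal/mol at ωB97X-D/def2-SVP and 26.3 kcal/mol at ωB97M-V/def2-TZVP. We write the shifts beside these values, one line each. On the first line, set against B3LYP-D3(BJ)/def2-SVP, B3LYP-D3(BJ)/def2-TZVP//B3LYP-D3(BJ)/def2-SVP raises the barrier, counted from the separated molecules, by 7.0 kcal/mol; both barriers are in electronic energy in the gas phase. On the second, set against B3LYP-D3(BJ)/def2-SVP, ωB97X-D/def2-SVP//B3LYP-D3(BJ)/def2-SVP raises the barrier, counted from the separated molecules, by 3.6 kcal/mol; both barriers are in electronic energy in the gas phase. On the third, set against B3LYP-D3(BJ)/def2-SVP, ωB97X-D/6-311+G(d,p)//B3LYP-D3(BJ)/def2-SVP raises the barrier, counted from the separated molecules, by 9.3 kcal/mol; both barriers are in electronic energy in the gas phase.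

Now we turn to where the step leads. The step ends with a reaction energy of -2.2 kcal/mol between the separate, relaxed molecules of the two sides, in electronic energy at ωB97M-V/def2-TZVP//B3LYP-D3(BJ)/def2-SVP in the gas phase. The blind forecast of -1.0 kcal/mol for the reaction energy in electronic energy between the separate, relaxed molecules of the two sides at ωB97M-V/def2-TZVP//B3LYP-D3(BJ)/def2-SVP in the gas phase lies 1.2 kcal/mol over the calculated value and counts as a hit. The path shows a reaction energy of -2.2 kcal/mol between the minima at the two ends of the path, in electronic energy at ωB97M-V/def2-TZVP//B3LYP-D3(BJ)/def2-SVP in the gas phase. The calculation also gives a reaction energy of -1.7 kcal/mol between the minima at the two ends of the path, in electronic energy at B3LYP-D3(BJ)/def2-SVP in the gas phase.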